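The forecaster could see the two drawn structures, the bonds that change, and the method and medium to be used; it could see no energy, no distance and no bond order from the calculation. The reactant is `C[c:6]1[c:8](N)[n:4][nH][cH:7]1`, a five-membered ring of three carbons and two nitrogens, with a methyl group on C6 and an amino group on C8. The product is `C[C:6]1=[C:8](N)[N:4]2N[CH:7]21`. Between the two drawings, C7-N4 forms across the ring. C7 and N4 are both joined to the ring nitrogen that bears the hydrogen, so the new bond closes a ring of three atoms, fused to a ring of four atoms made of C6, C8, N4 and C7. No bond of the drawn skeleton is cut.

The forecaster reasoned that the delocalized system of the five-membered ring would have to be given up for one localized double bond. It expected the two small rings to add to that cost, and it expected the methyl and amino groups to offset the cost only slightly. The forecaster concluded that the product should lie high above the reactant and that the barrier should be very high. The forecaster inferred that the transition state would then stand close to the product, with the new bond already developed and its length not much beyond that of the finished single bond.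

The geometry comes before the energies. The calculation gives C7-N4 at 1.88 Å at the transition state, against C7-N4 at 1.46 Å at the product end of the path. The saddle point carries a single imaginary frequency of 987i cm-1, and the path runs in one stage. For the electronic side of the description, the bond orders are of Wiberg's kind, in the IAO basis and the charges are IAO charges, at B3LYP-D3(BJ)/def2-SVP. The calculation assigns the new contact a C7-N4 bond order of 0.49 at the transition state, and C7-N4 has made 42% of its change in bond order. Around the four-membered ring in the making, the calculation finds a C6-C7 bond order of 1.08, a C8-C6 bond order of 1.42 and a C8-N4 bond order of 1.11. The two atoms that join also change in charge. For the carbon, the calculation gives a charge of -0.10 e on C7 at the reactant end of the path and a charge of 0.18 e on C7 at the transition state. For the nitrogen, it gives a charge of -0.31 e on N4 at the reactant end of the path and a charge of -0.42 e on N4 at the transition state.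

How high does the path go? On the convention: what follows is electronic energy at M06-2X/def2-TZVP on geometries from B3LYP-D3(BJ)/def2-SVP in the gas phase wherever nothing else is named, with each barrier counted from the minimum at the reactant end of the path. The calculation gives a 102.9 kcal/mol barrier in electronic energy above the minimum at the reactant end of the path at M06-2X/def2-TZVP//B3LYP-D3(BJ)/def2-SVP in the gas phase. For the whole step it gives a reaction energy of 75.4 kcal/mol in electronic energy between the minima at the two ends of the path at M06-2X/def2-TZVP//B3LYP-D3(BJ)/def2-SVP in the gas phase.

The verdicts can now be taken item by item. On the length of the new bond: the blind forecast of 1.80 Å for C7-N4 at the transition state came out 0.08 Å too short, which counts as a hit. On the place of the saddle point along the path: the blind forecast that the transition state would be late does not hold: the saddle point is central. On the height of the barrier: the blind forecast of 72.0 kcal/mol for the barrier in electronic energy above the minimum at the reactant end of the path at M06-2X/def2-TZVP//B3LYP-D3(BJ)/def2-SVP in the gas phase came out 30.9 kcal/mol too low.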